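The hydrogen member: `Br[C:8]#[N+:1][O-:9].[CH2:5]=[S:2]>>Br[C:8]1=[N:1][O:9][CH2:5][S:2]1`. The oxazol-2-yl member: `Br[C:8]#[N+:1][O-:9].c1coc([CH:5]=[S:2])n1>>Br[C:8]1=[N:1][O:9][C@@H:5](c2ncco2)[S:2]1`.

One class holds both reactions shown: taken from left to right as drawn, either one is a 1,3-dipolar cycloaddition of a nitrile oxide to a thiocarbonyl group.

The single change between the two structures stands on C5: of the two hydrogens that C5 carries in the hydrogen member, one is replaced by an oxazol-2-yl ring in the oxazol-2-yl member. On the left-hand side of each reaction stand two separate molecules. One is the same in both reactions: a nitrile oxide, the chain C8, N1, O9, with bromine on C8, a triple bond C8-N1, a formal positive charge on N1 and a formal negative charge on O9. The other is the thiocarbonyl partner, with its double bond S2-C5. On the right-hand side stands one molecule without formal charges, a five-membered ring of C8, N1, O9, C5 and S2. In both reactions, C8-S2 and O9-C5 are new bonds. S2-C5 drops to a single bond, and C8-N1 is a double bond on the right-hand side; no link between two atoms is gone. The oxazol-2-yl ring is attached through its carbon between the ring oxygen and the ring nitrogen. It sits directly on C5, an atom whose bonds change, on both sides: on the thiocarbonyl carbon on the left, and on the ring carbon between O9 and S2 on the right.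

Both reaction energies are defined alike: the difference between the separate, relaxed molecules of the two sides, with the left-hand side subtracted; in the solvent model no structure is relaxed again: reactants and products stand as optimised in the gas phase; reaction energies are ranked with their signs, the more negative being the lower, and not ranked at 1.0 kcal/mol or less apart; what is compared throughout is the electronic reaction energy at B3LYP-D3(BJ)/def2-SVP. The hydrogen member has a reaction energy of -48.1 kcal/mol in the gas phase, the oxazol-2-yl member one of -40.5 kcal/mol; the hydrogen member's reaction energy is the lower of the two, by 7.6 kcal/mol. The reaction energies in a conductor-like polarizable continuum model of toluene are -47.8 kcal/mol (the hydrogen member) and -39.5 kcal/mol (the oxazol-2-yl member); the hydrogen member's reaction energy is the lower of the two, by 8.3 kcal/mol. The difference, the oxazol-2-yl member's reaction energy less the hydrogen member's, is itself a reaction energy: that of a formal exchange, the oxazol-2-yl member's reaction run forwards and the hydrogen member's run backwards. From the gas phase to the conductor-like model of toluene, +0.3 kcal/mol is the shift of the hydrogen member's reaction energy and +1.0 kcal/mol that of the oxazol-2-yl member's: the difference goes from +7.6 kcal/mol to +8.3 kcal/mol, a change of 0.7 kcal/mol. The count for this class covers 83 pairs built from 59 reactions: this change of medium shifts a reaction energy by 1.0 kcal/mol and the difference within a pair by 0.1 kcal/mol, median sizes; in eight pairs out of ten the difference changes by at most 0.5 kcal/mol; a lower member can be named in the gas phase in 55 pairs: in the conductor-like model of toluene the same member is lower in 53, the other in none, and the call is too close in 2; this pair is part of that count. If a further pair from the class is to be judged, estimate the difference in the conductor-like model of toluene by the one in the gas phase; eight times out of ten the two lie within 0.5 kcal/mol; the ranking is kept in 53 of 55 ranked pairs; the 0.1 kcal/mol of a difference compares with 1.0 kcal/mol for a reaction energy on its own: at least double; the 0.5 kcal/mol reflects how the differences scatter, not how accurate the continuum model is. In this pair the difference changes by 0.7 kcal/mol, outside the rule's 0.5 kcal/mol; and the hydrogen member keeps the lower reaction energy from the gas phase to the conductor-like model of toluene.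

How often such an estimate holds was counted on some computed cases of the class; for further cases it may hold less often.

On the same geometries the more reliable ωB97M-V/def2-TZVP gives gas-phase reaction energies of -56.3 kcal/mol for the hydrogen member and -50.7 kcal/mol for the oxazol-2-yl member.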